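Which bonds have to be made and broken in `C[C:5]1(C)[O:6][CH:3]=[C:7]1c1ccc([N+](=O)[O-])cc1>>C[C:5](C)=[C:7](c1ccc([N+](=O)[O-])cc1)[CH:3]=[O:6]`, and how do I read them off the two structures?

The step drawn here, read from left to right, is a four-electron ring opening of a 2H-oxete.

Take the labels bond by bond. O6-C5 breaks, and it is the one bond of the drawing that is lost. No bond forms between atoms that are apart in the reactant: every other change lies between atoms that are already neighbours. O6-C3 is a single bond on the left and rises to a double bond on the right. C7-C5 is also a single bond on the left, and it rises to a double bond on the right. C3-C7 is the double bond of the reactant, and it drops to a single bond.

Now put the atoms into their molecules. The reactant holds a four-membered ring made of C5, O6, C3 and C7, with oxygen as its one heteroatom. C5 carries two methyl groups, C3 carries one hydrogen, and C7 carries a phenyl ring with a nitro group para to C7. In the product, these four atoms form an open chain: C3 and O6 make up an aldehyde group attached to C7, and C5 and C7 are the two carbons of an alkene.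

The barriers told here are electronic energies, all at B3LYP-D3(BJ)/def2-SVP; the geometries are those optimised in the gas phase, and a solvent model enters by single-point energies on them; a barrier is counted from the reactant at its lowest located minimum.

For this step the calculation gives a barrier of 20.9 kcal/mol in a conductor-like polarizable continuum model of acetonitrile and of 21.0 kcal/mol in the SMD (solvation model based on density) continuum model of acetonitrile: a change of +0.1 kcal/mol.

In the class as counted, 318 steps, the shift of the barrier has +0.3 kcal/mol as its median and +0.1 kcal/mol to +0.5 kcal/mol as the span of eight in ten; this step belongs to those counted and lies at the lower edge of that span.

As for a further step of this class, its barrier in the conductor-like model of acetonitrile plus 0.3 kcal/mol stands for the one in the SMD model of acetonitrile, in most cases within 0.2 kcal/mol, the span's greatest distance from the median; that margin is on the change of model alone; at 0.2 kcal/mol the margin is over half of the median's 0.3 kcal/mol: the rule says which way the barrier shifts rather than how far.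

Worked through for this step, 20.9 kcal/mol plus 0.3 kcal/mol equals 21.2 kcal/mol; computed in the SMD model of acetonitrile, the barrier is 21.0 kcal/mol, so that 0.2 kcal/mol lies between the two, inside the margin; had nothing been added, only 0.1 kcal/mol would lie between the two: this step is served better without the rule.

How often such an estimate holds was counted on some computed cases of the class; for further cases it may hold less often.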